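Groups on the reacting atoms, read straight off `[CH:4]#[N+:6][NH-:8].C[C:3](c1ccoc1)=[O:1]>>C[C@:3]1(c2ccoc2)[NH:8][N:6]=[CH:4][O:1]1`: C3 carries a methyl group and a furan ring, C4 carries one hydrogen, and N8 carries one hydrogen. The step drawn here, read from left to right, is a 1,3-dipolar cycloaddition of a nitrile imine to a carbonyl group.

The molecule `[CH:4]#[N+:6][NH-:8]` is a chain of three heavy atoms, C4, N6 and N8, with a triple bond between C4 and N6, a formal positive charge on N6 and a formal negative charge on N8. Its partner `C[C:3](=[O:1])c1ccoc1` is a methyl ketone with C3 double-bonded to O1, and the furan ring is attached through a carbon that has no bond to the ring oxygen. The product `C[C@:3]1(c2ccoc2)[NH:8][N:6]=[CH:4][O:1]1` is one neutral molecule built on a five-membered ring that runs C3, N8, N6, C4, O1 and back to C3. Two bonds are new: C4-O1 and N8-C3. C4-N6 drops to a double bond, and O1-C3 drops to a single bond. The formal charges on N6 and N8 are gone on the product side. In the product C3 bears four different groups, namely the methyl group, the furan ring, N8 and O1, and the drawing gives it one defined configuration.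

All energies are electronic energies in the gas phase; one set of geometries, optimised at B3LYP-D3(BJ)/def2-SVP, serves both levels; each reaction energy is taken between the separate, relaxed molecules of the two sides. For this step the calculation gives a reaction energy of -44.5 kcal/mol at B3LYP-D3(BJ)/def2-SVP and of -39.3 kcal/mol at B3LYP-D3(BJ)/def2-TZVP; that is a shift of +5.2 kcal/mol. Within the class, over 67 counted steps, the shift has its median at +6.4 kcal/mol; +5.2 kcal/mol to +7.9 kcal/mol holds eight of ten; this step, one of those counted, lies at the lower end of that span. For a further step of this class, its reaction energy at B3LYP-D3(BJ)/def2-SVP plus 6.4 kcal/mol stands for the one at B3LYP-D3(BJ)/def2-TZVP; the margin is 1.5 kcal/mol, as far as that span reaches from the median; it is the shift's spread that the margin measures: how near either level comes to the true value is another matter. Worked on this step, -44.5 kcal/mol plus 6.4 kcal/mol makes -38.1 kcal/mol; at B3LYP-D3(BJ)/def2-TZVP the calculation gives -39.3 kcal/mol, 1.2 kcal/mol away, inside the margin. On the same geometries the more reliable ωB97M-V/def2-TZVP gives this step a reaction energy of -51.5 kcal/mol.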